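What the forecaster could see was a pair of structures, the bonds that change, the level of theory and the medium. It saw no number of the calculation: no energy, no distance, no bond order and no charge. The step as drawn is this: `C/[N:2]=[CH:6]/[CH:4]=[C:1](/c1ccc([N+](=O)[O-])cc1)[CH3:9]>>C[NH:2]/[CH:6]=[CH:4]\[C:1](c1ccc([N+](=O)[O-])cc1)=[CH2:9]`.

As drawn, from left to right, this step is a [1,5] sigmatropic shift of hydrogen from a methyl group, cis to the imine carbon and facing the lone pair of nitrogen, to the nitrogen of a 1-azadiene, giving a dienamine.

What do the drawn structures give away? The chain runs from N2 through C6 and C4 to C1. N2 carries a methyl group, and C1 bears the nitrophenyl ring and the methyl carbon C9. H9 is one of the hydrogens on C9. H9 has to leave C9 and arrive at N2, so the H9-N2 bond forms and the H9-C9 bond breaks. In the same step C9-C1 rises to a double bond and C4-C6 rises to a double bond, while C1-C4 drops to a single bond and C6-N2 drops to a single bond.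

What barrier would somebody expect from these structures alone? The forecaster started from the all-carbon version of such a shift. It reasoned that a carbon-hydrogen bond would have to be stretched a long way in that case, at a real cost. The forecaster argued that nitrogen would ease the transfer as the more electronegative acceptor. It thought that the nitrophenyl group on C1 would help by delocalizing the distorted pi system. The forecaster judged that help to be secondary, since C1 would carry no direct bond to the moving hydrogen. The barrier should therefore come out somewhat below the all-carbon case.

What shape would the saddle point take? The forecaster assumed a shift close to thermoneutral, with the hydrogen roughly midway between its two partners. It reasoned that H9-N2 should be slightly the shorter of the two distances, since nitrogen would hold a hydrogen in a shorter bond. The transition state should then show no strong lean toward either end.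

The first question for the calculation is the energy. The setting, unless another is named: free energy (low modes after Grimme, 1 atm), ωB97M-V/def2-TZVP//B3LYP-D3(BJ)/def2-SVP, the gas phase, with a barrier measured from the minimum at the reactant end of the path.

What separates the two ends of the step? The calculation has a 2.8 kcal/mol reaction energy at ωB97M-V/def2-TZVP//B3LYP-D3(BJ)/def2-SVP in the gas phase, in free energy (low modes after Grimme, 1 atm), between the minima at the two ends of the path.

And how high is the climb between them? The step comes with a barrier of 25.7 kcal/mol at ωB97M-V/def2-TZVP//B3LYP-D3(BJ)/def2-SVP in the gas phase, in free energy (low modes after Grimme, 1 atm), above the minimum at the reactant end of the path. The blind forecast of 33.0 kcal/mol for the barrier in free energy (low modes after Grimme, 1 atm) above the minimum at the reactant end of the path at ωB97M-V/def2-TZVP//B3LYP-D3(BJ)/def2-SVP in the gas phase proved 7.3 kcal/mol too high.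

Where does H9 stand at the top of that climb? The carbon side opens with an H9-C9 distance of 1.09 Å at the reactant end of the path. Next comes an H9-C9 distance of 1.40 Å at the transition state. The forecast of 1.40 Å for H9-C9 proved exactly right, which counts as a hit.

The nitrogen side ends with an H9-N2 distance of 1.02 Å at the product end of the path. Set against that stands an H9-N2 distance of 1.31 Å at the transition state. The forecast of 1.31 Å for H9-N2 proved exactly right, which counts as a hit.

What do the atoms of the transfer carry in charge? Charges are IAO charges and bond orders are Wiberg bond orders in the IAO basis, at B3LYP-D3(BJ)/def2-SVP. H9 shows a charge of 0.17 e on H9 at the reactant end of the path and a charge of 0.22 e on H9 at the transition state. C9 shows a charge of -0.41 e on C9 at the reactant end of the path and a charge of -0.46 e on C9 at the transition state. N2 carries a charge of -0.26 e on N2 at the reactant end of the path and a charge of -0.25 e on N2 at the transition state.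

How far has each bond come at the saddle point? The two bonds to the moving hydrogen show an H9-N2 bond order of 0.45 and an H9-C9 bond order of 0.44. Along the chain the calculation has a C9-C1 bond order of 1.31 and a C4-C6 bond order of 1.33. The remaining two chain bonds show a C1-C4 bond order of 1.42 and a C6-N2 bond order of 1.55.

Measured as progress, H9-N2 has covered 49% of the way to its product bond order, and H9-C9 has covered 53% of the way to its product bond order. On average the two forming and breaking bonds stand at 51% of their change in bond order. At the transition state, H9-C9 and H9-N2 are about equally far along. Along the path the bonds change in one stage. The blind forecast that the transition state would be central holds: this is a central transition state.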